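`CC1(C)C[C@H:9]2[N:1]=[N:6][C@:4]1(C)[N:8]=[N:3]2>>CC1(C)C[CH:9]=[N:1][N:6]=[C:4]1C.[N:3]#[N:8]`

`CCO[C@@]1(C)C[C@@H:9]2[N:1]=[N:6][C@@:4]1(C)[N:8]=[N:3]2>>CCO[C@@]1(C)C[CH:9]=[N:1][N:6]=[C:4]1C.[N:3]#[N:8]`

Read from left to right, both reactions drawn here are of one class: each is a retro-Diels-Alder loss of dinitrogen from the bridged adduct of an azine and an alkene or allene.

The core is the same in both, so start there. The methyl member and the ethoxy member each begin as a bicycle with bridgeheads C4 and C9. Three bridges join them: N1-N6, drawn as a double bond; N8-N3, also drawn double; and a two-carbon bridge, with a methylene on C9 and a quaternary ring carbon on C4. C4 carries a methyl group, and C9 carries a hydrogen. The bond changes are also shared. Two bonds break, C4-N8 and N3-C9, and N3 and N8 leave as dinitrogen, with N8-N3 rising to a triple bond. In what remains, C4-N6 rises to a double bond, C9-N1 rises to a double bond, and N1-N6 drops to a single bond. The organic product is a six-membered ring with two carbon-nitrogen double bonds joined through a nitrogen-nitrogen single bond.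

Now the one change. It sits on the quaternary ring carbon, which bears two methyl groups in the methyl member and one methyl group plus one ethoxy group in the ethoxy member. That carbon is bonded directly to C4, an atom that loses a bond, and its own bonds stay as drawn. The methylene separates it from C9. The ethoxy group stays on that carbon in the product.

All barriers here come from one level, B3LYP-D3(BJ)/def2-SVP, in the gas phase; a barrier means, for both members, the height above the reactant at its lowest located minimum; each structure is optimised at B3LYP-D3(BJ)/def2-SVP, and the harmonic frequencies are computed on it at the same level; which barrier is the lower is said only for gaps over 1.0 kcal/mol; the zero-point-corrected energy is the electronic energy plus the zero-point energy of the harmonic vibrations.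

In electronic energy the calculation gives 9.8 kcal/mol for the methyl member and 8.8 kcal/mol for the ethoxy member, a gap of 1.0 kcal/mol: too close to call.

In the zero-point-corrected energy one finds a barrier of 8.0 kcal/mol for the methyl member and of 6.9 kcal/mol for the ethoxy member: the two lie 1.1 kcal/mol apart, and the ethoxy member has the lower barrier.

Going from electronic energy to the zero-point-corrected energy, the barrier of the methyl member moves by -1.8 kcal/mol, that of the ethoxy member by -1.9 kcal/mol; the gap between the two, counted as the ethoxy member's barrier less the methyl member's, changes from -1.0 kcal/mol to -1.1 kcal/mol, by 0.1 kcal/mol.

Taking the counted pairs of the class together, 416 pairs of 385 reactions, a gap moves by 0.1 kcal/mol in the median where a barrier moves by 1.9 kcal/mol (sizes alone), and by 0.1 kcal/mol or less in eight pairs of ten; the order that is called in electronic energy, in 71 pairs, stands in the zero-point-corrected energy in 59, is turned round in none and is too close to call in 12; this pair is one of those counted.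

Should a further pair of this class come up, take the gap in electronic energy as the estimate of the gap in the zero-point-corrected energy, usually to within 0.1 kcal/mol; the barriers themselves move at least twice as far: 1.9 kcal/mol in the median against 0.1 kcal/mol; the 0.1 kcal/mol comes from the spread of the gaps' moves and says nothing of the error of the harmonic treatment.

With 0.1 kcal/mol, the move of this pair's gap lies within the allowance of 0.1 kcal/mol; too close to call in electronic energy, the pair's order is called in the zero-point-corrected energy: the ethoxy member has the lower barrier.

How often such an estimate holds was counted on some computed cases of the class; for further cases it may hold less often.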